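For `O=[c:4]1[o:9][n:7][c:8](-[c:6]2cccc(Cl)c2)[o:2]1>>O=[C:4]=[O:9].Clc1ccc[c:6]([N:7]=[C:8]=[O:2])c1`, which bonds change, and how high is the barrier of this step? As drawn, from left to right, this step is a loss of carbon dioxide from a dioxazolone to an isocyanate (the Lossen type).

The bond to be made is C6-N7, and the bonds to be broken are C6-C8, N7-O9 and C4-O2. The reactant `O=[c:4]1[o:9][n:7][c:8](-[c:6]2cccc(Cl)c2)[o:2]1` holds a five-membered ring, whose atoms run in the sequence C4, O9, N7, C8, O2, with the bond from O2 back to C4 closing it. C4 is a carbonyl carbon: it bears an exocyclic oxygen by a double bond, and it is singly bonded to the two ring oxygens, O9 and O2. O9 links C4 to the ring nitrogen N7. In a drawing with localised bonds, N7 is doubly bonded to its neighbour C8. C8 is bonded to O2 and also carries the one substituent of the ring, a benzene ring attached through C6. That benzene ring bears a chlorine meta to C6. None of the five atoms of the dioxazolone ring bears a hydrogen, and the exocyclic oxygen on C4 carries no label. No bond of the benzene ring changes, and neither does the carbon-chlorine bond.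

In the products, C6 bears N7 in place of C8, so the benzene ring now carries nitrogen directly. C8-O2 rises to a double bond, and C8 is left with two neighbours, N7 and O2, each doubly bonded to it. O9-C4 also rises to a double bond, so C4 holds two doubly bonded oxygens and stands apart as carbon dioxide, with O9 as one of those oxygens. The second product keeps the chlorine at its place on the benzene ring.

B3LYP-D3(BJ)/def2-SVP for energies, geometries and harmonic frequencies alike, an ideal gas at 298.15 K and 1 atm; in this class one molecule passes through the saddle point, and barriers count from the reactant at its lowest located minimum. From electronic to Gibbs free energy a barrier adds three changes: zero-point energy, thermal enthalpy, and entropy times minus the temperature. In electronic energy 42.4 kcal/mol, in free energy 37.8 kcal/mol: this reaction's correction comes to -4.6 kcal/mol. The entropy term alone comes to -2.1 kcal/mol: a single molecule keeps its translation and nearly all its rotation on the way to the saddle point. Four in five of 233 counted reactions of the class show a correction from -4.8 kcal/mol to -3.7 kcal/mol, median -4.2 kcal/mol; here it lies inside that range. For a further reaction of the class: its electronic barrier less 4.2 kcal/mol, margin 0.6 kcal/mol: enough in at least four of five counted reactions. Here: 38.2 kcal/mol with the median correction, 37.8 kcal/mol by the calculation: 0.4 kcal/mol apart, inside the margin.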